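`C[N-:9][N+:2]#[C:7]C(F)(F)F.c1cncc(C[C:5]#[CH:3])c1`

The bonds to be made are C7-C3 and N9-C5, in the reaction `C[N-:9][N+:2]#[C:7]C(F)(F)F.c1cncc(C[C:5]#[CH:3])c1>>C[n:9]1[n:2][c:7](C(F)(F)F)[cH:3][c:5]1Cc1cccnc1`. No bond of the drawing breaks outright: N9 stays bonded to N2, N2 to C7, and C3 to C5.

In `C[N-:9][N+:2]#[C:7]C(F)(F)F` the chain runs from N9, which bears a methyl group and a formal negative charge, to N2, which bears a formal positive charge, and on to C7, which is triple-bonded to N2 and carries the trifluoromethyl group. In `c1cncc(C[C:5]#[CH:3])c1` a triple bond joins C3, the terminal carbon with its hydrogen, to C5, and C5 is tied through a methylene group to a pyridine ring. In `C[n:9]1[n:2][c:7](C(F)(F)F)[cH:3][c:5]1Cc1cccnc1` the atoms N9, N2, C7, C3 and C5 stand in one ring of five atoms, with the methyl group on N9, the trifluoromethyl group on C7, a hydrogen on C3 and the methylene group on C5.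

The step drawn here, read from left to right, is a 1,3-dipolar cycloaddition of a nitrile imine to an alkyne.

Three things stay open at this stage: where the transition state lies on the path, how high it stands, and in what order the two new bonds take shape. For all that comes now, here the level is B3LYP-D3(BJ)/def2-SVP in the gas phase, energies are told in electronic energy and a barrier is measured from the complex of the two partners, save where something else is named. For the atoms, bond orders are Wiberg bond orders in the IAO basis and charges are IAO charges.

Where on the path does the transition state lie? The transition state lies at 17% of the stretch of the path in which the bonds change. The atoms to look at there are C7, C3, N9 and C5. 17% into the stretch of the path in which the bonds change, the electronic energy at B3LYP-D3(BJ)/def2-SVP in the gas phase stands at 11.7 kcal/mol above the complex of the two partners; C7-C3 is 2.24 Å long (bond order 0.24), N9-C5 is 2.59 Å long (0.13).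

How high is the climb to this saddle point? The calculation gives a barrier of 11.7 kcal/mol at B3LYP-D3(BJ)/def2-SVP in the gas phase, in electronic energy, above the complex of the two partners. Right beside it stands a barrier of 13.8 kcal/mol at ωB97M-V/def2-TZVP//B3LYP-D3(BJ)/def2-SVP in the gas phase, in electronic energy, above the complex of the two partners.

How far have the forming bonds come at the transition state? Early or late is judged here by the bond orders: on average the two forming bonds have come 14% of their way at the transition state (early under 40%, late over 60%), which makes it early; the place on the way, in per cent of the stretch, is a second measure.

The path has a single stage. Do C7-C3 and N9-C5 change together or one after the other? Along the path C7-C3 changes before N9-C5. C7-C3 reaches half of its change at 39% of the stretch of the path in which the bonds change, and N9-C5 reaches half of its change at 61% of that stretch.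

The next place to watch is the pair N9 and C5, with C7 and C3 beside them. 49% into the stretch of the path in which the bonds change, the electronic energy at B3LYP-D3(BJ)/def2-SVP in the gas phase stands at 10.1 kcal/mol below the complex of the two partners; C7-C3 is 1.68 Å long (bond order 0.87), N9-C5 is 2.30 Å long (0.48). The path goes on beyond the point at 49% of that stretch: the energy there is still 98.4 kcal/mol above the minimum at the product end of the path. Computed for the step is a reaction energy of -108.5 kcal/mol at B3LYP-D3(BJ)/def2-SVP in the gas phase, in electronic energy, between the minima at the two ends of the path.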